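The bonds to be made and changed run between the labelled atoms of `CC(=O)[C:3]#[N+:1][O-:2].CC(C)N(C)[C:6]#[N:9]>>CC(=O)[c:3]1[n:1][o:2][c:6](N(C)C(C)C)[n:9]1`. As drawn, from left to right, this step is a 1,3-dipolar cycloaddition of a nitrile oxide to a nitrile. Two new bonds have to be made, C3-N9 and O2-C6, and no bond is drawn as breaking. The molecule on the left, `CC(=O)[C:3]#[N+:1][O-:2]`, is the nitrile oxide: a chain of C3, N1 and O2 with a triple bond C3-N1, a formal positive charge on N1 and a formal negative charge on O2. C3 carries an acetyl group, joined through its carbonyl carbon. N1 bears nothing beyond C3 and O2, and O2 bears nothing beyond N1. The molecule on the right, `CC(C)N(C)[C:6]#[N:9]`, is the nitrile, with a triple bond N9-C6. N9 is the terminal atom. C6 carries an amino nitrogen, which has no label and bears a methyl group and an isopropyl group. C3 and O2 are the two ends of the nitrile oxide, and C6 and N9 are the two atoms of the nitrile triple bond. C3 is joined to N9 and O2 to C6, so the two molecules become one ring. At the saddle point, the reacting atoms C3, N1, O2, C6 and N9 form a ring of five atoms. C3-N1 drops to a double bond, and N9-C6 drops to a double bond. N1-O2 is drawn as a single bond on both sides. The product, `CC(=O)[c:3]1[n:1][o:2][c:6](N(C)C(C)C)[n:9]1`, is new in its five-membered ring, which holds two oxygen-free links to C3 and one oxygen atom between N1 and C6, and it has no formal charge on any atom. C3 now bears the acetyl group and C6 the amino group. Counted from the separated molecules; in this class two molecules meet at the saddle point; all at B3LYP-D3(BJ)/def2-SVP in the gas phase, the geometries and harmonic frequencies too. The energy that vibrations keep at absolute zero, the zero-point energy, differs between starting point and saddle point: that difference is added. A correction of +0.7 kcal/mol leads from 5.6 kcal/mol in electronic energy to 6.3 kcal/mol with zero-point energy. Four in five of 56 counted reactions of the class show a correction from +0.4 kcal/mol to +1.2 kcal/mol, median +0.7 kcal/mol. For a further reaction of the class: its electronic barrier plus 0.7 kcal/mol, margin 0.5 kcal/mol: enough in at least four of five counted reactions. 5.6 kcal/mol plus 0.7 kcal/mol makes 6.3 kcal/mol; computed: 6.3 kcal/mol; the gap, 0.0 kcal/mol, lies inside the margin.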